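On seeing the structures, the forecaster thought of an alkyl shift across a carbon-carbon double bond. In `C[CH2:4]/[C:2]([OH:6])=[C:5](\C)C(N)=O` the ethyl group is attached through C4 to the carbon C2, which also bears the hydroxyl oxygen O6. In `[H]/[O+:6]=[C-:2]\[C:5](C)([CH2:4]C)C(N)=O` the same ethyl group stands on C5, next to the methyl group and the amide group. The bond C4-C2 breaks and the bond C4-C5 forms, so the three carbons C2, C4 and C5 make up a three-membered ring at the saddle point. C2 is drawn in the product with two neighbours only, O6 and C5.

How costly would the step be? The forecaster reasoned that the reactant enjoys conjugation from the hydroxyl group through the double bond to the amide group, and that this conjugation would be gone in the product. It reasoned that a carbene centre at C2 should lie very high in energy even with the oxygen next to it. The step was therefore expected to be strongly uphill. The forecaster assumed that the reverse shift into the carbene centre would be an easy one, and the forward barrier was expected to lie above the reaction energy on that account.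

Where on the path would the saddle point sit? The forecaster argued that the top would be reached only after the greater part of the climb, so that it should look like the product. The amide group on C5 was expected to make that carbon a poorer receiver for the migrating group, which should push the bridged arrangement further toward the product side.

What would that mean for the two distances? The forecaster pictured the migrating carbon as partly bonded to both neighbours at once. The old bond was expected to be stretched a good deal, and the new one should be somewhat the shorter of the two.

Now the geometry from the calculation. The bridged saddle point has lengths of 2.01 Å for C4-C5 and 1.97 Å for C4-C2 at the transition state. For reference, the calculation gives C4-C2 measuring 1.50 Å at the reactant end of the path and C4-C5 measuring 1.56 Å at the product end of the path.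

How far have the bonds changed there? A note on the measures: bond orders are Wiberg bond orders in the IAO basis and charges are IAO charges, at B3LYP-D3(BJ)/def2-SVP. The calculation gives a bond order of 0.46 for C4-C5 at the transition state and a bond order of 0.45 for C4-C2. By the same measure, the two forming and breaking bonds have made 53% of their change in bond order on average. Along the whole way, the path runs in one stage.

How high is the top? As a convention for the energies, the level is ωB97M-V/def2-TZVP//B3LYP-D3(BJ)/def2-SVP in the gas phase and the energies are given in electronic energy, unless something else is named; a barrier is counted from the minimum at the reactant end of the path. The calculation gives a barrier of 90.7 kcal/mol in electronic energy above the minimum at the reactant end of the path at ωB97M-V/def2-TZVP//B3LYP-D3(BJ)/def2-SVP in the gas phase. For the step as a whole it gives a reaction energy of 53.7 kcal/mol in electronic energy between the minima at the two ends of the path at ωB97M-V/def2-TZVP//B3LYP-D3(BJ)/def2-SVP in the gas phase.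

Item by item, then. On the barrier: the blind forecast of 62.0 kcal/mol for the barrier in electronic energy above the minimum at the reactant end of the path at ωB97M-V/def2-TZVP//B3LYP-D3(BJ)/def2-SVP in the gas phase came out 28.7 kcal/mol too low. On the place of the saddle point along the path: the blind forecast that the transition state would be late does not hold: the transition state is central. On the forming bond: the blind forecast of 1.95 Å for C4-C5 at the transition state came out 0.06 Å too short, which counts as a hit. On the breaking bond: the forecast of 2.05 Å for C4-C2 came out 0.08 Å too long, which counts as a hit.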